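`N#C[C:2]1(C#N)[CH2:8][N:4]1c1c(F)c(F)c(F)c(F)c1F>>N#C[C-:2](C#N)[N+:4](c1c(F)c(F)c(F)c(F)c1F)=[CH2:8]`

`COc1ccc([N:4]2[CH2:8][C:2]2(C#N)C#N)cc1>>COc1ccc([N+:4](=[CH2:8])[C-:2](C#N)C#N)cc1`

Read from left to right, both reactions drawn here are of one class: each is a ring opening of an aziridine to an azomethine ylide.

The pentafluorophenyl member and the 4-methoxyphenyl member share the same core and the same bond change. Each starting molecule has a three-membered ring made of two carbons and one nitrogen. In both members, C2 carries two cyano groups, C8 is a plain methylene, and N4 carries a benzene ring. C2-C8 breaks, and N4-C8 rises to a double bond. No bond forms between atoms that were apart at the start. N4 stays bonded to C2, and both cyano groups stay on C2.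

The group that is changed is the benzene ring on N4. It is attached directly to a reacting atom, and that atom stands between the two carbons that part. In the pentafluorophenyl member, the ring has fluorine on all five of its free positions. In the 4-methoxyphenyl member, it has a methoxy group on the position opposite N4 and hydrogen on the other four.

Each product is an open chain running from C8 through N4 to C2. C8 is now a methylene end, N4 has a formal positive charge and keeps its benzene ring, and C2 has a formal negative charge.

Which barrier is the lower is said only for gaps over 1.0 kcal/mol; both kinds of energy rest on the geometries computed at B3LYP-D3(BJ)/def2-SVP, and the harmonic frequencies are computed there too; all barriers here come from one level, B3LYP-D3(BJ)/def2-SVP, in the gas phase; the two barriers have the same kind of zero: the reactant at its lowest located minimum; the free energies are for 298.15 K, each molecule taken as an ideal gas at 1 atm.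

The pentafluorophenyl member's barrier stands at 29.2 kcal/mol and the 4-methoxyphenyl member's at 23.8 kcal/mol in electronic energy: the two lie 5.4 kcal/mol apart, and the 4-methoxyphenyl member has the lower barrier.

In free energy the barrier is 26.9 kcal/mol for the pentafluorophenyl member and 22.3 kcal/mol for the 4-methoxyphenyl member; between the two lies a gap of 4.6 kcal/mol, the 4-methoxyphenyl member being the lower.

The pentafluorophenyl member's barrier moves by -2.3 kcal/mol from electronic energy to free energy, the 4-methoxyphenyl member's by -1.5 kcal/mol; taken as the 4-methoxyphenyl member's barrier less the pentafluorophenyl member's, the gap is -5.4 kcal/mol in electronic energy and -4.6 kcal/mol in free energy, a move of 0.8 kcal/mol.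

With 90 pairs of 50 reactions of this class counted, 1.6 kcal/mol is the median size of a barrier's move and 0.1 kcal/mol that of a gap's; eight of ten gaps move by 0.2 kcal/mol or less; where the gap is called in electronic energy, in 16 pairs, the order holds in free energy in 14, turns in none and is too close to call in 2; this pair is one of those counted.

With a further pair of the class in view, what the gap is in electronic energy serves as the estimate in free energy, and eight of ten stay within 0.2 kcal/mol of that; a single barrier is another matter: its median move, 1.6 kcal/mol, is at least twice the gap's, 0.1 kcal/mol; how true the harmonic treatment is lies outside these numbers.

This pair's own move of the gap, 0.8 kcal/mol, lies beyond the 0.2 kcal/mol that covers eight cases of ten; and the order stands: the lower barrier is the 4-methoxyphenyl member's in electronic energy and in free energy.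

How often such an estimate holds was counted on some computed cases of the class; for further cases it may hold less often.

Outside that comparison, on the same geometries, the more reliable ωB97M-V/def2-TZVP gives electronic barriers of 38.5 kcal/mol for the pentafluorophenyl member and 31.7 kcal/mol for the 4-methoxyphenyl member.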